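`CC(=O)/[CH:7]=[N+:3](/C)[O-:6].FC(F)(F)[C:4]#[CH:8]`

Five reacting atoms form the ring in which the bonds change: C7, N3 and O6 from the nitrone `CC(=O)/[CH:7]=[N+:3](/C)[O-:6]`, C4 and C8 from the alkyne `FC(F)(F)[C:4]#[CH:8]`. I read the nitrone now. C7 carries the acetyl group and one hydrogen, and a double bond joins it to N3. N3 carries a methyl group and O6. It has the formal positive charge, and O6 has the formal negative charge. Then the alkyne. C4 carries the trifluoromethyl group, C8 carries one hydrogen, and a triple bond joins them.

The nitrone offers two ends, C7 and O6. The alkyne offers two carbons. Each end takes one carbon, and there are two ways to pair them.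

I write one pairing down: `CC(=O)/[CH:7]=[N+:3](/C)[O-:6].FC(F)(F)[C:4]#[CH:8]>>CC(=O)[C@@H:7]1[N:3](C)[O:6][C:4](C(F)(F)F)=[CH:8]1`. Here C7-C8 forms and O6-C4 forms. This is the substituted carbon at oxygen path: C4, with its trifluoromethyl group, ends up bonded to O6.

The other pairing is `CC(=O)/[CH:7]=[N+:3](/C)[O-:6].FC(F)(F)[C:4]#[CH:8]>>CC(=O)[C@@H:7]1[N:3](C)[O:6][CH:8]=[C:4]1C(F)(F)F`. Here C7-C4 forms and O6-C8 forms. This is the substituted carbon at carbon path: C4 ends up bonded to C7.

On each path C7-N3 drops to a single bond. C4-C8 drops to a double bond. The atoms of the ring are the same on both paths, and only the pairing differs.

One word on my yardstick for the new bonds: by bond order is meant the Wiberg bond order in the IAO basis, at B3LYP-D3(BJ)/def2-SVP. Now the open questions. How long are the new bonds at each transition state? How far have they come? How high is each barrier, and can the two be told apart? What separates the two products?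

I take the substituted carbon at oxygen path. Its optimised saddle point has C7-C8 at 2.19 Å and O6-C4 at 2.07 Å at the transition state of the substituted carbon at oxygen path. In bond order, C7-C8 has made 33% of its change in bond order, and O6-C4 has made 30% of its change in bond order.

Now the substituted carbon at carbon path, with the other pairing. Here the calculation has C7-C4 at 2.27 Å and O6-C8 at 2.03 Å at the transition state of the substituted carbon at carbon path. In bond order, C7-C4 has made 28% of its change in bond order, and O6-C8 has made 30% of its change in bond order. In each transition state, the carbonyl of the acetyl group is s-trans to the reacting C7-N3 double bond.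

I have the geometries, and energy comes next. Energies are given in electronic energy at ωB97M-V/def2-TZVP//B3LYP-D3(BJ)/def2-SVP in the gas phase, unless something else is named, and a barrier is counted from the separated molecules.

How high is each barrier? As computed, the barrier in electronic energy above the separated molecules at ωB97M-V/def2-TZVP//B3LYP-D3(BJ)/def2-SVP in the gas phase on the substituted carbon at oxygen path, 8.1 kcal/mol, and that on the substituted carbon at carbon path, 8.9 kcal/mol, are about the same. How far apart do those two heights stand? The barrier in electronic energy above the separated molecules at ωB97M-V/def2-TZVP//B3LYP-D3(BJ)/def2-SVP in the gas phase of the substituted carbon at carbon path and that of the substituted carbon at oxygen path lie 0.8 kcal/mol apart, which counts as about the same. Can I name one path? The substituted carbon at oxygen path and the substituted carbon at carbon path lie too close to name a winner.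

I turn to the two saddle points themselves. Where on its path does each one stand? The transition state is early in both paths. Do the two new bonds keep pace on the substituted carbon at carbon path? At the transition state of the substituted carbon at carbon path, O6-C8 and C7-C4 are about equally far along.

Now the far side of the two paths. One product is `CC(=O)[C@H:7]1[CH:8]=[C:4](C(F)(F)F)[O:6][N:3]1C` and the other is `CC(=O)[C@H:7]1[C:4](C(F)(F)F)=[CH:8][O:6][N:3]1C`. Each is a five-membered ring with a double bond between C4 and C8. They differ in the neighbour of C4: O6 in one ring, C7 in the other. What do the two reaction energies say? In the calculation, the reaction energy in electronic energy between the separate, relaxed molecules of the two sides at ωB97M-V/def2-TZVP//B3LYP-D3(BJ)/def2-SVP in the gas phase on the substituted carbon at carbon path, -55.8 kcal/mol, is lower than that on the substituted carbon at oxygen path, -53.5 kcal/mol.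

One check remains on the barriers. The method that built the geometries has its own pair of heights. There, the barrier in electronic energy above the separated molecules at B3LYP-D3(BJ)/def2-SVP in the gas phase on the substituted carbon at oxygen path, 4.7 kcal/mol, and that on the substituted carbon at carbon path, 4.8 kcal/mol, are about the same.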